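Start with what hangs on the reacting carbons. The diene `[CH2:3]=[CH:1]/[CH:6]=[CH:2]/C#N` runs C2, C6, C1, C3: the end carbon C2 carries a cyano group, and the other end, C3, is a plain methylene. The partner `CC(=O)/[CH:9]=[CH:4]/Cl` has one double bond, C4-C9, with chlorine on C4 and an acetyl group on C9. To reach `CC(=O)[C@H:9]1[C@H:4](Cl)[CH2:3][CH:1]=[CH:6][C@@H:2]1C#N`, C3-C4 forms and C2-C9 forms. Inside the diene, C3-C1 drops to a single bond, C6-C2 drops to a single bond, and C1-C6 rises to a double bond. In the partner, C4-C9 drops to a single bond. The reacting atoms make a ring of six at the saddle point, and the path studied is the exo one, with the acetyl carbonyl s-cis to the C4-C9 double bond.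

How high would one put the climb from the drawings alone? The forecaster reasoned that the cyano group pulls electron density out of the diene. It reasoned that the carbonyl and the chlorine leave the alkene short of electrons as well. Two such partners should interact only weakly across the forming bonds, so the forecaster expected a raised barrier. It thought that the exo approach and the chlorine next to C4 would add a further cost. The lost conjugation between diene and cyano group was expected to add a small cost too. For the reaction energy, the forecaster argued that trading two pi bonds for two sigma bonds should release a good deal of energy. It expected the lost conjugation on both partners, and the neighbouring acetyl and chlorine on the new ring, to take some of that back.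

Now the numbers, with the convention stated once: what follows is electronic energy at ωB97M-V/def2-TZVP on geometries from B3LYP-D3(BJ)/def2-SVP in the gas phase wherever nothing else is named, with each barrier counted from the separated molecules. For this saddle point the calculation finds a barrier in electronic energy above the separated molecules at ωB97M-V/def2-TZVP//B3LYP-D3(BJ)/def2-SVP in the gas phase that comes to 17.4 kcal/mol. The blind forecast of 28.0 kcal/mol for the barrier in electronic energy above the separated molecules at ωB97M-V/def2-TZVP//B3LYP-D3(BJ)/def2-SVP in the gas phase came out 10.6 kcal/mol too high. The ring closure comes with a reaction energy of -45.2 kcal/mol in electronic energy between the separate, relaxed molecules of the two sides at ωB97M-V/def2-TZVP//B3LYP-D3(BJ)/def2-SVP in the gas phase. On that side of the ledger, the blind forecast of -30.0 kcal/mol for the reaction energy in electronic energy between the separate, relaxed molecules of the two sides at ωB97M-V/def2-TZVP//B3LYP-D3(BJ)/def2-SVP in the gas phase came out 15.2 kcal/mol too high.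

The same geometries can be put through other levels. Side by side, the barrier in electronic energy above the separated molecules in the gas phase, always with the saddle point and the minima on both sides as optimised at B3LYP-D3(BJ)/def2-SVP, comes to 10.6 kcal/mol at B3LYP-D3(BJ)/def2-SVP, 21.9 kcal/mol at B3LYP/6-31G(d), 15.1 kcal/mol at ωB97X-D/def2-SVP, 18.9 kcal/mol at ωB97X-D/def2-TZVP and 17.4 kcal/mol at ωB97M-V/def2-TZVP. Set against the geometry's own level, in electronic energy in the gas phase, the change from B3LYP-D3(BJ)/def2-SVP to B3LYP/6-31G(d)//B3LYP-D3(BJ)/def2-SVP raises the barrier, counted from the separated molecules, by 11.4 kcal/mol. Next, in electronic energy in the gas phase, the change from B3LYP-D3(BJ)/def2-SVP to ωB97X-D/def2-SVP//B3LYP-D3(BJ)/def2-SVP raises the barrier, counted from the separated molecules, by 4.5 kcal/mol. With the bigger basis, in electronic energy in the gas phase, the change from B3LYP-D3(BJ)/def2-SVP to ωB97X-D/def2-TZVP//B3LYP-D3(BJ)/def2-SVP raises the barrier, counted from the separated molecules, by 8.3 kcal/mol.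

Solvent models come last. For toluene, going from the gas phase to a conductor-like polarizable continuum model of toluene at B3LYP-D3(BJ)/def2-SVP, in electronic energy, raises the barrier, counted from the separated molecules, by 1.1 kcal/mol, and going from the gas phase to the SMD (solvation model based on density) continuum model of toluene at B3LYP-D3(BJ)/def2-SVP, in electronic energy, raises the barrier, counted from the separated molecules, by 1.5 kcal/mol. For acetonitrile, going from the gas phase to a conductor-like polarizable continuum model of acetonitrile at B3LYP-D3(BJ)/def2-SVP, in electronic energy, raises the barrier, counted from the separated molecules, by 2.1 kcal/mol, and going from the gas phase to the SMD (solvation model based on density) continuum model of acetonitrile at B3LYP-D3(BJ)/def2-SVP, in electronic energy, raises the barrier, counted from the separated molecules, by 1.8 kcal/mol.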